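The structures in `CC[C:3]#[N+:6][N-:7]C.CS[C:2]#[CH:9]>>CC[c:3]1[n:6][n:7](C)[cH:9][c:2]1SC` place an ethyl group on C3 and a methyl group on N7, with N6 bare between them. In the alkyne, C2 carries the methylthio group and C9 a hydrogen. As drawn, from left to right, this step is a 1,3-dipolar cycloaddition of a nitrile imine to an alkyne. Two bonds form, C3-C2 and N7-C9. The product `CCc1nn(C)cc1SC` holds a five-membered ring.

The forecaster reasoned that nitrile imines are reactive dipoles and that terminal alkynes are good dipolarophiles. It expected a concerted transition state lying fairly low. The methylthio group was thought to be mildly activating. The forecaster judged that the alkyl groups on the dipole would raise its energy slightly. The barrier should lie somewhat lower than for an unactivated alkyne. For the reaction energy, the forecaster reasoned that two pi bonds are traded for two sigma bonds. The new aromatic ring should add stabilization of its own, and the forecaster expected a strongly exothermic step.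

From here on, unless the sentence names something else, read every energy as electronic energy at ωB97M-V/def2-TZVP on geometries from B3LYP-D3(BJ)/def2-SVP in the gas phase and every barrier as measured from the separated molecules. The calculation gives a barrier of 4.3 kcal/mol above the separated molecules, in electronic energy at ωB97M-V/def2-TZVP//B3LYP-D3(BJ)/def2-SVP in the gas phase. On the height of the climb, the blind forecast of 11.0 kcal/mol for the barrier in electronic energy above the separated molecules at ωB97M-V/def2-TZVP//B3LYP-D3(BJ)/def2-SVP in the gas phase came out 6.7 kcal/mol too high. Next comes a barrier of 5.1 kcal/mol above the separated molecules, in electronic energy with zero-point energy at ωB97M-V/def2-TZVP//B3LYP-D3(BJ)/def2-SVP in the gas phase. Enthalpy gives a barrier of 4.8 kcal/mol above the separated molecules, in enthalpy at ωB97M-V/def2-TZVP//B3LYP-D3(BJ)/def2-SVP in the gas phase.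

The quantity of activation that enters a rate expression compares the transition state with the starting molecules at a given temperature and standard state. The harmonic treatment gives a barrier of 17.3 kcal/mol above the separated molecules, in free energy (harmonic, 1 atm) at ωB97M-V/def2-TZVP//B3LYP-D3(BJ)/def2-SVP in the gas phase. Put as a shift, going from electronic energy to free energy (harmonic, 1 atm) at B3LYP-D3(BJ)/def2-SVP in the gas phase raises the barrier, counted from the separated molecules, by 13.0 kcal/mol. Treating the low modes after Grimme gives a barrier of 17.9 kcal/mol above the separated molecules, in free energy (low modes after Grimme, 1 atm) at ωB97M-V/def2-TZVP//B3LYP-D3(BJ)/def2-SVP in the gas phase. With the standard state changed, the harmonic treatment gives a barrier of 15.4 kcal/mol above the separated molecules, in free energy (harmonic, 1 M) at ωB97M-V/def2-TZVP//B3LYP-D3(BJ)/def2-SVP in the gas phase, and the Grimme treatment gives a barrier of 16.0 kcal/mol above the separated molecules, in free energy (low modes after Grimme, 1 M) at ωB97M-V/def2-TZVP//B3LYP-D3(BJ)/def2-SVP in the gas phase.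

The path ends with a reaction energy of -108.5 kcal/mol between the minima at the two ends of the path, in electronic energy at ωB97M-V/def2-TZVP//B3LYP-D3(BJ)/def2-SVP in the gas phase. A second figure is a reaction energy of -105.7 kcal/mol between the minima at the two ends of the path, in electronic energy at B3LYP-D3(BJ)/def2-SVP in the gas phase. Another figure is a reaction energy of -113.9 kcal/mol between the separate, relaxed molecules of the two sides, in electronic energy at ωB97M-V/def2-TZVP//B3LYP-D3(BJ)/def2-SVP in the gas phase. The blind forecast of -66.0 kcal/mol for the reaction energy in electronic energy between the separate, relaxed molecules of the two sides at ωB97M-V/def2-TZVP//B3LYP-D3(BJ)/def2-SVP in the gas phase came out 47.9 kcal/mol too high.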